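`CC[C:5](CC)([CH2:8]C(F)F)[S@@:9](C)=[O:1]`

Two ethyl groups and the sulfinyl sulfur S9 sit on the reacting carbon C5, and a difluoromethyl group sits on its neighbour C8, in `CC[C:5](CC)([CH2:8]C(F)F)[S@@:9](C)=[O:1]>>CC[C:5](CC)=[CH:8]C(F)F.C[S:9][OH:1]`. As drawn, from left to right, this step is a sulfoxide syn elimination. In the reactant, C5 carries no hydrogen: its four substituents are the two ethyl groups, C8 and S9. C8 is a methylene carbon, and H8 is one of its two hydrogens. S9 carries a methyl group and O1, the double bond to this oxygen is drawn explicitly, and the drawing specifies the configuration at sulfur. Two bonds break: H8-C8 and C5-S9. H8-O1 forms, and H8 thereby passes from carbon to oxygen. S9-O1 drops to a single bond, and C8-C5 rises to a double bond, giving the alkene `CC[C:5](=[CH:8]C(F)F)CC`, in which C8 now bears one hydrogen and the difluoromethyl group. The sulfur departs as `C[S:9][OH:1]`, a separate small molecule in which S9 bears a methyl group and a hydroxyl group. Counted from the reactant at its lowest located minimum: electronic energies, gas phase, geometries from B3LYP-D3(BJ)/def2-SVP throughout. At B3LYP/def2-SVP this step's barrier is 18.7 kcal/mol, at B3LYP-D3(BJ)/def2-SVP 20.3 kcal/mol: a move by +1.6 kcal/mol. The moves of 121 steps computed alike in its class have the median +1.0 kcal/mol; the middle eight tenths reach from +0.1 kcal/mol to +2.1 kcal/mol: this step lies inside that span. A median move of +1.0 kcal/mol is less than the scatter around it: the allowance counts for more than the median; the barrier at B3LYP-D3(BJ)/def2-SVP of a next step computed alike is estimated by its barrier at B3LYP/def2-SVP with the class's median added, give or take 1.1 kcal/mol: no fewer than eight of ten counted steps lay within the allowance. Taken as it is, this step's barrier at B3LYP/def2-SVP misses the one at B3LYP-D3(BJ)/def2-SVP by 1.6 kcal/mol; the sum comes to 19.7 kcal/mol with the median, 0.6 kcal/mol away: within the allowance. This step is not among the 121 steps counted. On the same geometries the more reliable ωB97M-V/def2-TZVP gives this step a barrier of 30.6 kcal/mol.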